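I start with what is drawn. One partner is `[H]/N=[CH:3]/[CH3:2]`, an imine. Its carbon C3 carries the hydrogen H3, the double bond to nitrogen and the methyl carbon C2. C2 carries H2. The other partner is `[CH2:8]=[CH:1]C=O`. Its vinyl carbons are C1 and C8. C1 sits next to the aldehyde group, and C8 is the open methylene end.

Now the bonds. H3-C1 forms and H2-C8 forms. C3-H3 breaks and C2-H2 breaks. C2-C3 rises to a double bond, and C1-C8 drops to a single bond. The products are `C=C=N` and `CCC=O`. The reacting atoms close a ring of six atoms at the transition state. No bond between heavy atoms of the two partners is made.

What would one expect from the structures alone? The forecaster reasoned that both breaking bonds to hydrogen are strong and unpolarized, so it expected the climb to be costly for a cyclic transfer of this kind. The forecaster thought the vinyl group, though conjugated to the carbonyl, would be a poor match for the polarity of the hydrogen-giving partner. On sequence, the forecaster judged C2-H2 to be the weaker bond, since it was thought to be allylic-like next to the carbon-nitrogen double bond. The forecaster pictured C8 as the unhindered end that should take up a hydrogen readily. H2 should then be on its way to C8 while the bond from C3 to H3 would lag. The forecaster assumed a nearly thermoneutral step, so the transition state should sit midway. The forecaster expected one continuous passage, since the second transfer should follow smoothly from the first.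

Now I walk the path. Two conventions I fix once: bond orders are Wiberg bond orders in the IAO basis, and energies are given in electronic energy at B3LYP-D3(BJ)/def2-SVP in the gas phase, unless something else is named, and a barrier is counted from the complex of the two partners.

I look at the four bonds to hydrogen on the way up the hill. In the calculation, at 25% of the stretch of the path in which the bonds change the electronic energy at B3LYP-D3(BJ)/def2-SVP in the gas phase is 36.1 kcal/mol above the complex of the two partners, with H3-C1 at 1.67 Å (bond order 0.11), H2-C8 at 1.71 Å (0.11), C3-H3 at 1.11 Å (0.82), C2-H2 at 1.12 Å (0.84).

Next question: where is the top? The transition state comes at 49% of the stretch of the path in which the bonds change. On the position itself, the blind forecast that the transition state would be central holds: judged by how far the bond changes have come, the transition state is central.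

How high is it there? The path's own summit is a barrier in electronic energy above the complex of the two partners at B3LYP-D3(BJ)/def2-SVP in the gas phase that comes to 56.2 kcal/mol. Beside it stands a barrier in electronic energy above the complex of the two partners at ωB97M-V/def2-TZVP//B3LYP-D3(BJ)/def2-SVP in the gas phase that comes to 64.6 kcal/mol. The blind forecast of 41.0 kcal/mol for the barrier in electronic energy above the complex of the two partners at B3LYP-D3(BJ)/def2-SVP in the gas phase came out 15.2 kcal/mol too low.

Which hydrogen moves when? For the methyl hydrogen, C2-H2 reaches half of its change at 46% of the stretch of the path in which the bonds change, and H2-C8 reaches half of its change at 46% of that stretch. For the imine hydrogen, C3-H3 reaches half of its change at 51% of that stretch, and H3-C1 reaches half of its change at 52% of that stretch. As to sequence, the blind forecast that H2-C8 would change before C3-H3 along the path stays open: the calculation does not settle it.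

Now the product end. I check the same four bonds there. The optimised path shows that at 97% of the stretch of the path in which the bonds change the electronic energy at B3LYP-D3(BJ)/def2-SVP in the gas phase is 27.2 kcal/mol above the complex of the two partners, with H3-C1 at 1.10 Å (bond order 0.87), H2-C8 at 1.11 Å (0.91), C3-H3 at 1.89 Å (0.05), C2-H2 at 1.90 Å (0.05).

One question is left, the shape of the whole passage: the blind forecast that the path would run in one stage holds: the path has a single stage.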